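Take the reaction as drawn, `N#CC[C:2](CC#N)=[C:6]=O.FC(F)(F)[C:5]#[CH:7]>>N#CC[C:2]1(CC#N)[C:6](=O)[C:5](C(F)(F)F)=[CH:7]1`, and look at what sits on the reacting atoms. On the left you have two molecules. In the first, C2 carries two cyanomethyl groups and is double-bonded to C6, and C6 carries the oxygen. In the second, C5 carries the trifluoromethyl group, C7 carries a hydrogen, and the two are joined by a triple bond. Which bonds must change to reach the right-hand side? Two bonds form, C2-C7 and C6-C5. C2-C6 drops to a single bond, and C5-C7, drawn triple on the left, is drawn double on the right. Where do the groups end up? The two cyanomethyl groups stay on C2, the trifluoromethyl group stays on C5, and the oxygen stays on C6. The product as drawn holds a four-membered ring. The step drawn here, read from left to right, is a [2+2] cycloaddition of a ketene with an alkyne to a cyclobutenone.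

The saddle point between these two sides and the minima on both sides of it were optimised at B3LYP-D3(BJ)/def2-SVP. Every other level you meet today is a single point on those geometries. Two questions are open. How high is the barrier at the level of the geometry? And how far does that number differ from level to level? Before any number, the ground rules: the level is B3LYP-D3(BJ)/def2-SVP in the gas phase, the energies are given in electronic energy and a barrier is counted from the separated molecules, unless something else is named.

Take the shifts before the barriers themselves. Start with a change of basis set alone: going from B3LYP-D3(BJ)/def2-SVP to B3LYP-D3(BJ)/def2-TZVP//B3LYP-D3(BJ)/def2-SVP, in electronic energy in the gas phase, raises the barrier, counted from the separated molecules, by 4.2 kcal/mol. What happens when you change both functional and basis set? Going from B3LYP-D3(BJ)/def2-SVP to M06-2X/def2-TZVP//B3LYP-D3(BJ)/def2-SVP, in electronic energy in the gas phase, raises the barrier, counted from the separated molecules, by 9.5 kcal/mol. Here is another change of both: going from B3LYP-D3(BJ)/def2-SVP to PBE0-D3(BJ)/def2-TZVP//B3LYP-D3(BJ)/def2-SVP, in electronic energy in the gas phase, moves the barrier, counted from the separated molecules, by 0.6 kcal/mol: the two values count as about the same. Now keep the basis set of the geometry's own level and change the functional alone: going from B3LYP-D3(BJ)/def2-SVP to ωB97X-D/def2-SVP//B3LYP-D3(BJ)/def2-SVP, in electronic energy in the gas phase, raises the barrier, counted from the separated molecules, by 4.4 kcal/mol. One more, with both changed once again: going from B3LYP-D3(BJ)/def2-SVP to ωB97X-D/def2-TZVP//B3LYP-D3(BJ)/def2-SVP, in electronic energy in the gas phase, raises the barrier, counted from the separated molecules, by 8.0 kcal/mol.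

Now the barriers themselves, in the same order of levels. How high is the saddle point, then? With the saddle point and the minima on both sides kept as optimised at B3LYP-D3(BJ)/def2-SVP, the barrier in electronic energy above the separated molecules in the gas phase comes to 21.4 kcal/mol at B3LYP-D3(BJ)/def2-SVP, 25.6 kcal/mol at B3LYP-D3(BJ)/def2-TZVP, 30.9 kcal/mol at M06-2X/def2-TZVP, 22.0 kcal/mol at PBE0-D3(BJ)/def2-TZVP, 25.8 kcal/mol at ωB97X-D/def2-SVP and 29.4 kcal/mol at ωB97X-D/def2-TZVP.

There is one more question, and it concerns the two ends of the step. Where does the product lie relative to the separated molecules? Start where the geometries were made: the calculation arrives at a reaction energy of -49.6 kcal/mol between the separate, relaxed molecules of the two sides, in electronic energy at B3LYP-D3(BJ)/def2-SVP in the gas phase. Among the single points, the step comes out with a reaction energy of -42.1 kcal/mol between the separate, relaxed molecules of the two sides, in electronic energy at B3LYP-D3(BJ)/def2-TZVP//B3LYP-D3(BJ)/def2-SVP in the gas phase and a reaction energy of -43.5 kcal/mol between the separate, relaxed molecules of the two sides, in electronic energy at M06-2X/def2-TZVP//B3LYP-D3(BJ)/def2-SVP in the gas phase. Then comes a reaction energy of -52.3 kcal/mol between the separate, relaxed molecules of the two sides, in electronic energy at PBE0-D3(BJ)/def2-TZVP//B3LYP-D3(BJ)/def2-SVP in the gas phase. The last two entries are a reaction energy of -55.6 kcal/mol between the separate, relaxed molecules of the two sides, in electronic energy at ωB97X-D/def2-SVP//B3LYP-D3(BJ)/def2-SVP in the gas phase and a reaction energy of -48.3 kcal/mol between the separate, relaxed molecules of the two sides, in electronic energy at ωB97X-D/def2-TZVP//B3LYP-D3(BJ)/def2-SVP in the gas phase.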